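Student: In which sequence do the bonds change when `C=CN` meets `CC(O)(O)C(N)=O`, and how high is the climb?

Tutor: Start with what the drawings show. In `N[CH:7]=[CH2:5]` an amino group sits on C7, and C5 is the unsubstituted methylene end of the double bond. In `C[C:9](O)([OH:6])[C:4](N)=O` the carbon C9 carries a methyl group, two hydroxyl groups and the amide carbon C4; one of the hydroxyl groups is O6 with its hydrogen H6. The products are `C[C:9](O)=[O:6]` and `N[C:4](=O)[CH:7](N)[CH3:5]`. Reading across the arrow, C5-H6 forms and C7-C4 forms, while H6-O6 breaks and C4-C9 breaks. C9-O6 rises to a double bond, and C7-C5 drops to a single bond. The reacting atoms H6, O6, C9, C4, C7 and C5 close a ring of six atoms at the transition state.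

Before any number, here is what somebody who saw only the structures made of this. The forecaster reasoned that C5 would be the carbon that wants the proton. It thought that the amide carbon should be a reluctant leaving group, and that the push for cleaving C4-C9 should come from the carbonyl group growing at C9 once O6 gives up H6. Hence it expected H6-O6 to change before C4-C9. The forecaster pictured the hydrogen transfer as one stage and the carbon reorganisation as a second stage over a single saddle. It expected a late transition state. The forecaster argued that breaking these bonds with nothing to support separated charge should cost a good deal of energy, and it guessed a barrier on those grounds.

Now walk the path. Two conventions come in here: by bond order is meant the Wiberg bond order in the IAO basis, and energies are given in electronic energy at B3LYP-D3(BJ)/def2-SVP in the gas phase, unless something else is named, and a barrier is counted from the complex of the two partners.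

Look at where the hydrogen stands between O6 and C5, and at the two carbon-carbon distances around C4: at 26% of the stretch of the path in which the bonds change the electronic energy at B3LYP-D3(BJ)/def2-SVP in the gas phase is 40.8 kcal/mol above the complex of the two partners, with C5-H6 at 1.23 Å (bond order 0.63), C7-C4 at 2.51 Å (0.07), H6-O6 at 1.51 Å (0.26), C4-C9 at 1.76 Å (0.71).

Where is the top? The transition state lies at 46% of the stretch of the path in which the bonds change. The climb to it comes out as a barrier of 47.3 kcal/mol in electronic energy above the complex of the two partners at B3LYP-D3(BJ)/def2-SVP in the gas phase. On the same geometries, the second method yields a barrier of 54.5 kcal/mol in electronic energy above the complex of the two partners at ωB97M-V/def2-TZVP//B3LYP-D3(BJ)/def2-SVP in the gas phase. On the height, the blind forecast of 33.0 kcal/mol for the barrier in electronic energy above the complex of the two partners at B3LYP-D3(BJ)/def2-SVP in the gas phase lies 14.3 kcal/mol under the calculated value.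

What about the position of that saddle point? The blind forecast that the transition state would be late holds: judged by how far the bond changes have come, the transition state is late.

Now the sequence. Along the path H6-O6 and C5-H6 change together. For the carbon-carbon bond of the diol, the blind forecast that H6-O6 would change before C4-C9 along the path holds: along the path C4-C9 lags behind H6-O6. The new carbon-carbon bond has its own answer: along the path C5-H6 changes before C7-C4.

How many stages does the path have? The blind forecast that the path would run in two stages does not hold: the path has a single stage.

Finally, look at the product end, at what remains between C4 and C9 and at how close C4 has come to C7: at 100% of the stretch of the path in which the bonds change the electronic energy at B3LYP-D3(BJ)/def2-SVP in the gas phase is 6.5 kcal/mol above the complex of the two partners, with C5-H6 at 1.09 Å (bond order 0.92), C7-C4 at 1.74 Å (0.83), H6-O6 at 1.93 Å (0.03), C4-C9 at 2.55 Å (0.02).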